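`CC(=O)/[CH:1]=[N+:7](\C)[CH2-:8].N#C/[CH:9]=[CH:2]/C#N`

Look for two new bonds, C1-C9 and C8-C2, in the reaction in front of you: `CC(=O)/[CH:1]=[N+:7](\C)[CH2-:8].N#C/[CH:9]=[CH:2]/C#N>>CC(=O)[C@@H:1]1[N:7](C)[CH2:8][C@H:2](C#N)[C@H:9]1C#N`. As drawn, from left to right, this step is a 1,3-dipolar cycloaddition of an azomethine ylide to an alkene.

What do you have on the left? The ylide is an open chain of three atoms, C1, N7 and C8, with a double bond from C1 to N7, a formal plus charge on N7 and a formal minus charge on C8. C1 carries an acetyl group and one hydrogen, N7 carries a methyl group, and C8 is a methylene end. And its partner? That is an alkene with a double bond between C9 and C2, where each of these carbons bears one cyano group and one hydrogen, the two cyano groups trans as drawn.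

What stands on the right? One neutral molecule, a pyrrolidine: a ring of five atoms, four carbons and one nitrogen. What is new there? C1-C9 forms, C8-C2 forms, and C9-C2 drops to a single bond. The ylide's double bond is gone, and you will find neither formal charge. Is any pair of atoms parted? In the drawing, none. The product is drawn with a set configuration at C1, C9 and C2.

The geometries come from B3LYP-D3(BJ)/def2-SVP and stay the same at both levels; each reaction energy is taken between the separate, relaxed molecules of the two sides; the comparison is of electronic energies in the gas phase. The reaction energy of this step is -41.5 kcal/mol at B3LYP/def2-SVP, -50.7 kcal/mol at B3LYP-D3(BJ)/def2-SVP, a shift of -9.2 kcal/mol. For this class (449 counted steps), the median shift is -8.0 kcal/mol and eight of ten fall between -9.3 kcal/mol and -6.5 kcal/mol; this step is among those counted and lies inside that span. With a further step of this class in hand, the estimate of the reaction energy at B3LYP-D3(BJ)/def2-SVP is the value at B3LYP/def2-SVP less 8.0 kcal/mol, give or take 1.5 kcal/mol, as far as that span reaches from the median; what the margin covers is the shift's spread among the counted steps, not the error of either level. Applied to this step, the rule turns -41.5 kcal/mol into -49.5 kcal/mol (less 8.0 kcal/mol); the calculation at B3LYP-D3(BJ)/def2-SVP has -50.7 kcal/mol; the difference, 1.2 kcal/mol, is inside the margin. This step's reaction energy is better taken from ωB97M-V/def2-TZVP, which on the same geometries gives -60.2 kcal/mol.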